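First thought on seeing `C=C[N:5]([CH3:8])[CH2:3][O:6]C`: the forecaster pictured a four-centre fragmentation, with the methyl carbon C8 sitting between N5 and O6 in a ring of four atoms. What the drawn structures require is plain enough. C8-O6 forms, C8-N5 breaks, O6-C3 breaks, and C3-N5 rises to a double bond. The products are `C=C[N:5]=[CH2:3]` and `C[O:6][CH3:8]`, two separate molecules. The whole step is `C=C[N:5]([CH3:8])[CH2:3][O:6]C>>C=C[N:5]=[CH2:3].C[O:6][CH3:8]`.

Notes on how the forecast went. The forecaster reasoned that a methyl carbon could not present a lobe to both heteroatoms at once inside so small a ring, so that the barrier should be high. It thought the cost should exceed that of a six-centre elimination. The forecaster argued that some help should come from the nitrogen lone pair, which it expected to push into the developing carbon-nitrogen double bond as O6-C3 stretched. It reasoned that O6 would pick up negative character and would become a better nucleophile toward C8. The forecaster assumed that these effects would soften the barrier enough to justify the value it chose.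

On the look of the transition state, the forecaster expected the energy change of the step to be small enough that the saddle point should be central. It thought both breaking bonds would be stretched by a like amount beyond their normal lengths. The forecaster judged that O6-C3 should come out the shorter of the two, because it thought this bond stiffer and expected it to break with charge assistance.

Now the saddle point itself. For my own later reference, by bond order is meant the Wiberg bond order in the IAO basis, by charge the IAO charge, at B3LYP-D3(BJ)/def2-SVP on the data set's geometries. The geometry from the calculation has lengths of 1.96 Å for C8-O6 and 2.32 Å for C8-N5 and 1.51 Å for O6-C3 at the transition state. The four-membered ring of C8, N5, C3 and O6 is there. For the bond orders the calculation gives a bond order of 0.42 for C8-O6, a bond order of 0.40 for C8-N5 and a bond order of 0.79 for O6-C3. The remaining ring bond shows a bond order of 1.16 for C3-N5. On how much of its change each bond has made: C8-N5 stands at 60% of its change in bond order, and C8-O6 stands at 42% of its change in bond order. For the carbon-oxygen bond that breaks, O6-C3 stands at 15% of its change in bond order. Over the set, on average the three forming and breaking bonds stand at 39% of their change in bond order. The calculation also gives a synchronicity of 0.69 at the transition state. For the charges on three of the ring atoms the calculation gives O6 with a charge of -0.29 e at the transition state, C3 with a charge of 0.05 e and N5 with a charge of -0.40 e.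

Energies next, and the convention for them: what follows is electronic energy at B3LYP-D3/TZVP in the gas phase wherever nothing else is named, with each barrier counted from the reactant as the data set optimised it on its own. Bond orders and charges are ours, at B3LYP-D3(BJ)/def2-SVP on the geometries of the RGD1 data set; the energies are that set's own, at B3LYP-D3/TZVP; the set assigned the saddle point to this reaction with a trained classifier, and it reports no path followed from it at a DFT level. The calculation gives a barrier in electronic energy at B3LYP-D3/TZVP in the gas phase (above the reactant as the data set optimised it on its own) that comes to 87.9 kcal/mol. Between the two sides it gives a 22.0 kcal/mol reaction energy in electronic energy at B3LYP-D3/TZVP in the gas phase (between the molecules of the two sides, each as the data set optimised it on its own). For the way back it gives a 65.9 kcal/mol reverse barrier in electronic energy at B3LYP-D3/TZVP in the gas phase (above the separate products, each as the data set optimised it on its own).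

Item by item, then. On the barrier: the blind forecast of 55.0 kcal/mol for the barrier in electronic energy at B3LYP-D3/TZVP in the gas phase (above the reactant as the data set optimised it on its own) lies 32.9 kcal/mol under the calculated value. On the position of the saddle point: the blind forecast that the transition state would be central does not hold: the transition state is early. On the carbon-nitrogen bond that breaks: the blind forecast of 2.15 Å for C8-N5 at the transition state is 0.17 Å shorter than the calculated value. On the carbon-oxygen bond that breaks: the forecast of 1.95 Å for O6-C3 is 0.44 Å longer than the calculated value.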